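`C[S:6]Cc1cccc(Cl)c1.C=C[CH2:2][Cl:4]`

S6 is a sulfur atom that carries a methyl group and a benzyl group, and the ring of that benzyl group bears a chlorine atom at the meta position. C2 is a methylene carbon with Cl4 on one side and a vinyl group on the other. Written with labels on the reacting atoms, the step is `C[S:6]Cc1cccc(Cl)c1.C=C[CH2:2][Cl:4]>>C=C[CH2:2][S@@+:6](C)Cc1cccc(Cl)c1.[Cl-:4]`. The step drawn here, read from left to right, is a bimolecular alkylation of a sulfide by an alkyl halide to a sulfonium salt. S6-C2 forms and C2-Cl4 breaks. Cl4 leaves as chloride, and S6 ends with a positive formal charge and three carbon neighbours.

What should happen along the way? From the structures one would expect the sulfur lone pair to attack C2 from the side opposite Cl4. The forecaster reasoned that the vinyl group on C2 should ease the barrier by spreading positive charge into the double bond. It judged that the chlorine on the ring should only mildly weaken the sulfur as a nucleophile. It thought the medium should stabilise the separating charges and lower the barrier too. The forecaster pictured a single displacement in one stage through one transition state. The forecaster expected S6-C2 and C2-Cl4 to change together with neither bond leading. The forecaster argued that the ion pair should sit above the neutral complex, so the transition state should be late.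

Now to the calculation. What follows is electronic energy at B3LYP-D3(BJ)/ma-def2-SVP (with p functions on hydrogen) in a conductor-like polarizable continuum model of acetonitrile wherever nothing else is named, with each barrier counted from the complex of the two partners; the geometries were optimised in that medium too. By bond order is meant the Wiberg bond order in the IAO basis.

How do S6-C2 and C2-Cl4 stand near the start of the stretch? 1% into the stretch of the path in which the bonds change, the electronic energy at B3LYP-D3(BJ)/ma-def2-SVP (with p functions on hydrogen) in a conductor-like polarizable continuum model of acetonitrile stands at 3.0 kcal/mol above the complex of the two partners; S6-C2 is 3.08 Å long (bond order 0.03), C2-Cl4 is 1.94 Å long (0.85).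

How many stages does the path run through? The blind forecast that the path would run in one stage holds: the path runs in one stage.

Where does the transition state lie? The transition state lies at 46% of the stretch of the path in which the bonds change. The blind forecast that the transition state would be late does not hold: the two forming and breaking bonds have made 47% of their change in bond order at the transition state, on average: by that measure (under 40% early, over 60% late) it is central; where it lies on the way, in per cent of the stretch, is another measure.

How high is that transition state? The calculation gives a barrier of 21.5 kcal/mol in electronic energy above the complex of the two partners at ωB97M-V/def2-TZVP//B3LYP-D3(BJ)/ma-def2-SVP (with p functions on hydrogen) in a conductor-like polarizable continuum model of acetonitrile. The path itself has a barrier of 11.2 kcal/mol in electronic energy above the complex of the two partners at B3LYP-D3(BJ)/ma-def2-SVP (with p functions on hydrogen) in a conductor-like polarizable continuum model of acetonitrile. The blind forecast of 24.0 kcal/mol for the barrier in electronic energy above the complex of the two partners at B3LYP-D3(BJ)/ma-def2-SVP (with p functions on hydrogen) in a conductor-like polarizable continuum model of acetonitrile came out 12.8 kcal/mol too high.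

Do S6-C2 and C2-Cl4 change together, or one after the other? The blind forecast that the two bonds would change together along the path does not hold: along the path C2-Cl4 changes before S6-C2. C2-Cl4 is half changed at 36% of the stretch of the path in which the bonds change, while S6-C2 is half changed at 62% of that stretch. At the transition state, S6-C2 is less advanced than C2-Cl4.

The atoms to watch next are S6, C2 and Cl4. 50% into the stretch of the path in which the bonds change, the electronic energy at B3LYP-D3(BJ)/ma-def2-SVP (with p functions on hydrogen) in a conductor-like polarizable continuum model of acetonitrile stands at 11.0 kcal/mol above the complex of the two partners; S6-C2 is 2.58 Å long (bond order 0.33), C2-Cl4 is 2.53 Å long (0.31). At 50% of that stretch the path is not yet at its end: the energy there lies 20.0 kcal/mol above the minimum at the product end of the path. The computed step has a -9.0 kcal/mol reaction energy in electronic energy between the minima at the two ends of the path at B3LYP-D3(BJ)/ma-def2-SVP (with p functions on hydrogen) in a conductor-like polarizable continuum model of acetonitrile.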